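`C[C:4](=[CH2:7])[CH:8]=[O:1].C1[CH:2]=[CH:6]1`

C4 carries a methyl group, the aldehyde carbon C8 sits right next to it, and the chain ends in O1 on one side and the methylene end C7 on the other, while the second partner has its double bond between C2 and C6, with a methylene group bonded to both: `C[C:4](=[CH2:7])[CH:8]=[O:1].C1[CH:2]=[CH:6]1>>C[C:4]1=[CH:8][O:1][C@@H:6]2C[C@@H:2]2[CH2:7]1`.

As drawn, from left to right, this step is a hetero-Diels-Alder reaction of a heterodiene with an alkene.

Left side, two molecules. `[CH2:7]=[C:4](C)[CH:8]=[O:1]` is the heterodiene, an unsaturated aldehyde with the chain C7, C4, C8, O1: double bonds at both ends, a single bond in the middle. `[CH:6]1=[CH:2]C1` is cyclopropene, the alkene here. Right side, one molecule, `C[C:4]1=[CH:8][O:1][C@@H:6]2C[C@@H:2]2[CH2:7]1`: a six-membered ring holding one oxygen, fused to a three-membered ring through a shared carbon-carbon bond. New on the product side: C7-C2 forms, joining the methylene end to one alkene carbon, and O1-C6 forms, joining the oxygen to the other. Gone are the drawn double bonds: C7-C4 drops to a single bond, C8-O1 drops to a single bond, C2-C6 drops to a single bond. C4-C8 rises to a double bond. The methyl group on C4 now sits on that ring double bond, and O1 is an ether oxygen between C8 and C6.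

Both reaction energies are differences between the separate, relaxed molecules of the two sides, product side less reactant side; geometries, harmonic frequencies and energies are all computed at B3LYP-D3(BJ)/def2-SVP in the gas phase; throughout this class two molecules become one; free energies are for ideal gases at 298.15 K, each species at 1 atm. This step has an electronic reaction energy of -54.9 kcal/mol; in free energy it stands at -35.8 kcal/mol: a correction of +19.1 kcal/mol. +14.7 kcal/mol is the entropy term by itself: two freely moving molecules have become one, which trades translation and rotation for vibration; zero-point energy and thermal enthalpy make up the other +4.4 kcal/mol of the correction. For the 22,021 computed steps of whatever class in which two molecules become one, the largest with 28 non-hydrogen atoms, +18.1 kcal/mol is the median correction, and from +16.1 kcal/mol to +19.7 kcal/mol lie four in five; for a similar step of a class not counted here: add 18.1 kcal/mol to its electronic reaction energy; margin 2.0 kcal/mol. The margin is too narrow for some kinds of joining, though, whose correction is only about 15 kcal/mol. In this class by itself 174 steps are counted: a median correction of +19.1 kcal/mol, with four in five from +18.3 kcal/mol to +19.8 kcal/mol; the step told here stands inside that range. The class's rule gives a further step's reaction energy in free energy as its electronic reaction energy plus 19.1 kcal/mol, give or take 0.8 kcal/mol, as far as that range reaches from the median; a margin here is on the correction alone, not on the reaction energy's own accuracy. This step by the coarser rule: -36.8 kcal/mol, against -35.8 kcal/mol from the calculation, a gap of 1.0 kcal/mol, inside that rule's margin of 2.0 kcal/mol. With the class's median, -54.9 kcal/mol plus 19.1 kcal/mol, the estimate for this step, -35.8 kcal/mol, meets the computed value to the tenth; the nearer estimate is the class's.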